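`C/[CH:5]=[CH:2]/[CH:1]=[CH:3]/Cl.C[CH:6]=[O:9]>>C[C@@H:5]1[CH:2]=[CH:1][C@H:3](Cl)[O:9][C@@H:6]1C`

`C/[CH:5]=[CH:2]/[CH:1]=[CH:3]/Cl.FC(F)(F)[CH:6]=[O:9]>>C[C@H:5]1[CH:2]=[CH:1][C@@H:3](Cl)[O:9][C@H:6]1C(F)(F)F`

The two reactions drawn here belong to one class: read from left to right, each is a hetero-Diels-Alder reaction of a diene with a heterodienophile.

Notes to self: one group differs, the group on C6, which is methyl in the methyl member and trifluoromethyl in the trifluoromethyl member. The diene is identical in both, a chlorinated chain with its four diene carbons running C5, C2, C1, C3. C5-C2 and C1-C3 are its double bonds, and C2-C1 is the single bond between them. C5 carries a methyl group of its own, which is present in both members and is separate from the varied group. C3 carries the chlorine. The partner is acetaldehyde in the methyl member and trifluoroacetaldehyde in the trifluoromethyl member, each with a double bond C6-O9 and a hydrogen on C6.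

Two bonds form in both members: C5-C6 and C3-O9. No bond is lost outright. C5-C2, C1-C3 and C6-O9 each drops to a single bond, and C2-C1 rises to a double bond.

The varied group is bonded directly to C6, so it stands on a reacting atom, one end of the new bond C5-C6.

Each product is a six-membered ring of O9, C3, C1, C2, C5 and C6, a dihydropyran whose one double bond is C2-C1. Chlorine stands on C3, methyl on C5, and the varied group on C6.

All barriers here are electronic energies from one level, B3LYP-D3(BJ)/def2-SVP; a gap is called only where it is larger than 1.0 kcal/mol; either member's barrier starts from the separated molecules; the energies in both media rest on the geometries optimised in the gas phase.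

In the gas phase the barrier is 21.9 kcal/mol for the methyl member and 11.6 kcal/mol for the trifluoromethyl member, a gap of 10.3 kcal/mol with the trifluoromethyl member as the lower.

The methyl member's barrier stands at 22.7 kcal/mol and the trifluoromethyl member's at 11.4 kcal/mol in a conductor-like polarizable continuum model of toluene; between the two lies a gap of 11.3 kcal/mol, the trifluoromethyl member being the lower.

With the change of medium the methyl member's barrier moves by +0.8 kcal/mol and the trifluoromethyl member's by -0.2 kcal/mol; the gap between the two, counted as the trifluoromethyl member's barrier less the methyl member's, changes from -10.3 kcal/mol to -11.3 kcal/mol, by 1.0 kcal/mol.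

Among 507 counted pairs that 515 reactions of the class form, the sizes of the moves have these medians: 0.5 kcal/mol for a barrier, 0.3 kcal/mol for a gap; for eight of ten gaps the move is 0.7 kcal/mol or less; counted over the 355 pairs whose gap is called in the gas phase: the same order in the conductor-like model of toluene in 337, the other order in none, too close to call in 18; this pair is among those counted.

Should a further pair of this class come up, the estimate of the gap in the conductor-like model of toluene is the gap in the gas phase, to within 0.7 kcal/mol in eight cases of ten; a single barrier moves further, though by less than twice as much: 0.5 kcal/mol in the median against 0.3 kcal/mol; how true the continuum model is lies outside these numbers.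

This pair's own move of the gap, 1.0 kcal/mol, lies beyond the 0.7 kcal/mol of eight in ten; and the order stands: the lower barrier is the trifluoromethyl member's in the gas phase and in the conductor-like model of toluene.

How often such an estimate holds was counted on some computed cases of the class; for further cases it may hold less often.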